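`C1CC1[N+:1](=[CH2:9])[O-:3].Brc1ccc([C:5]#[CH:4])cc1`

We start with what sits around the reacting atoms: N1 carries a cyclopropyl group and is bonded to O3, which bears the formal negative charge, while C9 is a bare methylene end. On the other partner, C5 carries a para-bromophenyl group and C4 carries only a hydrogen. Here is the whole step as drawn: `C1CC1[N+:1](=[CH2:9])[O-:3].Brc1ccc([C:5]#[CH:4])cc1>>Brc1ccc([C:5]2=[CH:4][O:3][N:1](C3CC3)[CH2:9]2)cc1`. The step drawn here, read from left to right, is a 1,3-dipolar cycloaddition of a nitrone to an alkyne.

Let us read across the arrow. C9-C5 is a new bond, O3-C4 is a new bond, and the reacting atoms form a ring of five atoms at the transition state. C9-N1 is drawn double on the left and single on the right, while C5-C4 is drawn triple on the left and double on the right.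

What would one expect from these structures alone? The forecaster reasoned that the cyclopropyl group would add little, since it sits away from both forming bonds. It reasoned that the aryl group should lower the empty orbital of the alkyne. The forecaster expected a barrier above that of an alkene partner because the transition state should bend the linear alkyne framework. It thought the plain methylene end would offset part of that cost. For the overall step, the forecaster expected an exothermic reaction because two new sigma bonds should replace two pi bonds. It thought the product double bond should gain from conjugation with the aryl ring.

Now we can put energies on the board. Energies are given in electronic energy at ωB97M-V/def2-TZVP//B3LYP-D3(BJ)/def2-SVP in the gas phase and a barrier is counted from the separated molecules, unless something else is named. For our saddle point, the calculation gives a barrier of 14.5 kcal/mol at ωB97M-V/def2-TZVP//B3LYP-D3(BJ)/def2-SVP in the gas phase, in electronic energy, above the separated molecules. The blind forecast of 14.0 kcal/mol for the barrier in electronic energy above the separated molecules at ωB97M-V/def2-TZVP//B3LYP-D3(BJ)/def2-SVP in the gas phase turned out 0.5 kcal/mol too low, which counts as a hit.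

Where do we start counting? The two partners also form a complex at the reactant end of the path, and that minimum is a starting point of its own. From there we have a barrier of 19.9 kcal/mol at ωB97M-V/def2-TZVP//B3LYP-D3(BJ)/def2-SVP in the gas phase, in electronic energy, above the complex of the two partners. Let us ask how far apart the two zeros lie for the method that made the geometries. Counted from the complex of the two partners the barrier in electronic energy at B3LYP-D3(BJ)/def2-SVP in the gas phase is 7.3 kcal/mol higher than counted from the separated molecules. Keep basis-set superposition in mind: with a double-zeta basis, partners that sit close use each other's basis functions, so the complex and the saddle point both come out a few kcal/mol too low relative to the separated molecules.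

We go back to the separated molecules, hold the structures fixed and change only the method. One set of structures, the saddle point and the minima on both sides as optimised at B3LYP-D3(BJ)/def2-SVP, gives a barrier in electronic energy above the separated molecules in the gas phase of 10.1 kcal/mol at B3LYP-D3(BJ)/def2-SVP, 8.4 kcal/mol at PBE0-D3(BJ)/def2-SVP, 12.0 kcal/mol at PBE0-D3(BJ)/def2-TZVP, 12.3 kcal/mol at ωB97X-D/def2-SVP and 14.5 kcal/mol at ωB97M-V/def2-TZVP. We take the comparisons one at a time: set against B3LYP-D3(BJ)/def2-SVP, PBE0-D3(BJ)/def2-SVP//B3LYP-D3(BJ)/def2-SVP lowers the barrier, counted from the separated molecules, by 1.7 kcal/mol; both barriers are in electronic energy in the gas phase. Next, set against B3LYP-D3(BJ)/def2-SVP, PBE0-D3(BJ)/def2-TZVP//B3LYP-D3(BJ)/def2-SVP raises the barrier, counted from the separated molecules, by 1.9 kcal/mol; both barriers are in electronic energy in the gas phase. Then, set against B3LYP-D3(BJ)/def2-SVP, ωB97X-D/def2-SVP//B3LYP-D3(BJ)/def2-SVP raises the barrier, counted from the separated molecules, by 2.2 kcal/mol; both barriers are in electronic energy in the gas phase.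

Last comes the surrounding medium, with two continuum models for each of two solvents. Going from the gas phase to a conductor-like polarizable continuum model of acetonitrile at B3LYP-D3(BJ)/def2-SVP, in electronic energy, raises the barrier, counted from the separated molecules, by 2.8 kcal/mol. Beside that, going from the gas phase to the SMD (solvation model based on density) continuum model of acetonitrile at B3LYP-D3(BJ)/def2-SVP, in electronic energy, raises the barrier, counted from the separated molecules, by 1.9 kcal/mol. For the second solvent, going from the gas phase to a conductor-like polarizable continuum model of toluene at B3LYP-D3(BJ)/def2-SVP, in electronic energy, raises the barrier, counted from the separated molecules, by 1.5 kcal/mol. Its other model completes the set: going from the gas phase to the SMD (solvation model based on density) continuum model of toluene at B3LYP-D3(BJ)/def2-SVP, in electronic energy, raises the barrier, counted from the separated molecules, by 1.2 kcal/mol.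

Where does the step lead? We finish at the product side. The path has a -40.2 kcal/mol reaction energy at B3LYP-D3(BJ)/def2-SVP in the gas phase, in electronic energy, between the minima at the two ends of the path. It also has a -42.1 kcal/mol reaction energy at ωB97M-V/def2-TZVP//B3LYP-D3(BJ)/def2-SVP in the gas phase, in electronic energy, between the minima at the two ends of the path. The step has a -50.7 kcal/mol reaction energy at ωB97M-V/def2-TZVP//B3LYP-D3(BJ)/def2-SVP in the gas phase, in electronic energy, between the separate, relaxed molecules of the two sides. The blind forecast of -41.0 kcal/mol for the reaction energy in electronic energy between the separate, relaxed molecules of the two sides at ωB97M-V/def2-TZVP//B3LYP-D3(BJ)/def2-SVP in the gas phase turned out 9.7 kcal/mol too high.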